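How far does the barrier of this one step differ from one level of theory to the next?

Begin with the groups on the reacting atoms in the reaction as drawn, `CC[C:4](C)=[N+:7]=[N-:2].CCC[C:8]#[C:1]C>>CCC[C:8]1=[C:1](C)[C@@:4](C)(CC)[N:7]=[N:2]1`. In the diazo compound, C4 bears a methyl group and an ethyl group. C4 is also joined to N7, and N2 stands at the end of that chain. In the alkyne, C1 bears a methyl group and C8 bears a propyl group. Two bonds form, C4-C1 and N2-C8, and the product as drawn holds a five-membered ring of C8, C1, C4, N7 and N2.

The step drawn here, read from left to right, is a 1,3-dipolar cycloaddition of a diazo compound to an alkyne.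

The saddle point and the minima on both sides were optimised at B3LYP-D3(BJ)/def2-SVP. Every other level here is a single point on those structures. Two questions are open. How high is the barrier at the level of the geometries, and what does each further level give for it? And what becomes of the reaction energy?

Unless the sentence names something else, read every energy as electronic energy at B3LYP-D3(BJ)/def2-SVP in the gas phase and every barrier as measured from the separated molecules. The calculation gives the step a 12.5 kcal/mol barrier above the separated molecules, in electronic energy at B3LYP-D3(BJ)/def2-SVP in the gas phase. The same structures yield a reaction energy that comes to -56.6 kcal/mol between the separate, relaxed molecules of the two sides, in electronic energy at B3LYP-D3(BJ)/def2-SVP in the gas phase.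

Now for the single points. Two of the levels share one basis set, and the first of that pair gives a 19.9 kcal/mol barrier above the separated molecules, in electronic energy at B3LYP/6-31G(d)//B3LYP-D3(BJ)/def2-SVP in the gas phase. Beside that barrier stands a reaction energy that comes to -50.0 kcal/mol between the separate, relaxed molecules of the two sides, in electronic energy at B3LYP/6-31G(d)//B3LYP-D3(BJ)/def2-SVP in the gas phase. From B3LYP-D3(BJ)/def2-SVP to B3LYP/6-31G(d)//B3LYP-D3(BJ)/def2-SVP the barrier, counted from the separated molecules, rises by 7.4 kcal/mol; both barriers are in electronic energy in the gas phase.

What does the second of the pair give? Its answer is an 11.1 kcal/mol barrier above the separated molecules, in electronic energy at B3LYP-D3(BJ)/6-31G(d)//B3LYP-D3(BJ)/def2-SVP in the gas phase. Next to it comes a reaction energy that comes to -59.7 kcal/mol between the separate, relaxed molecules of the two sides, in electronic energy at B3LYP-D3(BJ)/6-31G(d)//B3LYP-D3(BJ)/def2-SVP in the gas phase. From B3LYP-D3(BJ)/def2-SVP to B3LYP-D3(BJ)/6-31G(d)//B3LYP-D3(BJ)/def2-SVP the barrier, counted from the separated molecules, falls by 1.4 kcal/mol; both barriers are in electronic energy in the gas phase.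

Three levels remain, and they share another basis set. What do they give, one functional after another? The first of the three yields a 14.8 kcal/mol barrier above the separated molecules, in electronic energy at B3LYP-D3(BJ)/def2-TZVP//B3LYP-D3(BJ)/def2-SVP in the gas phase. With that barrier goes a reaction energy that comes to -51.6 kcal/mol between the separate, relaxed molecules of the two sides, in electronic energy at B3LYP-D3(BJ)/def2-TZVP//B3LYP-D3(BJ)/def2-SVP in the gas phase. From B3LYP-D3(BJ)/def2-SVP to B3LYP-D3(BJ)/def2-TZVP//B3LYP-D3(BJ)/def2-SVP the barrier, counted from the separated molecules, rises by 2.3 kcal/mol; both barriers are in electronic energy in the gas phase.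

A change of functional brings a 14.2 kcal/mol barrier above the separated molecules, in electronic energy at PBE0-D3(BJ)/def2-TZVP//B3LYP-D3(BJ)/def2-SVP in the gas phase. The same single point has a reaction energy that comes to -61.3 kcal/mol between the separate, relaxed molecules of the two sides, in electronic energy at PBE0-D3(BJ)/def2-TZVP//B3LYP-D3(BJ)/def2-SVP in the gas phase. From B3LYP-D3(BJ)/def2-SVP to PBE0-D3(BJ)/def2-TZVP//B3LYP-D3(BJ)/def2-SVP the barrier, counted from the separated molecules, rises by 1.7 kcal/mol; both barriers are in electronic energy in the gas phase.

The third functional of this group leaves one last pair of numbers. It gives a 17.6 kcal/mol barrier above the separated molecules, in electronic energy at ωB97X-D/def2-TZVP//B3LYP-D3(BJ)/def2-SVP in the gas phase. Alongside stands a reaction energy that comes to -58.5 kcal/mol between the separate, relaxed molecules of the two sides, in electronic energy at ωB97X-D/def2-TZVP//B3LYP-D3(BJ)/def2-SVP in the gas phase. From B3LYP-D3(BJ)/def2-SVP to ωB97X-D/def2-TZVP//B3LYP-D3(BJ)/def2-SVP the barrier, counted from the separated molecules, rises by 5.1 kcal/mol; both barriers are in electronic energy in the gas phase.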